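Begin with what is drawn, and trust nothing else yet. One molecule, `C[CH:3]=[C:6]=O`, carries a methyl group on C3, and C3 is double-bonded to C6, the central carbon of its ketene unit. The other, `CC(C)(C)C=[C:5]=[O:8]`, carries a tert-butyl group on the carbon next to C5, and C5 is double-bonded to O8. Two bonds form, C3-C5 and C6-O8. C3-C6 drops to a single bond, and C5-O8 drops to a single bond. The drawn product holds a four-membered ring, with a double bond outside it to the carbon that bears the tert-butyl group. C3 keeps its methyl group in that ring, and O8 ends up between C5 and C6.

The step drawn here, read from left to right, is a [2+2] cycloaddition of two ketenes to a 4-alkylidene beta-lactone (the diketene type).

What cannot be read off the drawing? How high the climb is, where its top lies, which new bond moves ahead, and how many stages the path has. A forecast can be made on each, and each then needs a number to test it.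

The forecaster reasoned that the terminal carbon C3 should be the nucleophilic end of its ketene. It expected the central carbon C5 to be the natural acceptor. It thought that attack of C3 on C5 should therefore lead the way. The forecaster expected negative charge to gather on O8 as that bond developed, and it expected O8 then to swing onto C6. The forecaster reasoned that the two reacting pi systems should meet roughly perpendicular to one another. It argued that this should favour a crossed approach over a synchronous one. The forecaster pictured a single transition state on a path that would behave as two stages. It judged that this transition state should sit at a middling position along the path. The forecaster expected the tert-butyl group to raise the barrier somewhat.

Now to the calculation, and a sceptic asks at once what its numbers count from. Energies are given in electronic energy at B3LYP-D3(BJ)/def2-SVP in the gas phase, unless something else is named, and a barrier is counted from the complex of the two partners. The bond orders are of Wiberg's kind, in the IAO basis and the charges are IAO charges.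

Where do the atoms stand near the start of the stretch in which the bonds change? The two pairs to watch are C3 with C5 and C6 with O8. 2% into the stretch of the path in which the bonds change, the electronic energy at B3LYP-D3(BJ)/def2-SVP in the gas phase stands at 9.5 kcal/mol above the complex of the two partners; C3-C5 is 2.46 Å long (bond order 0.10), C6-O8 is 2.84 Å long (0.02).

Next comes the question of height: what does the top of the path cost? The calculation finds a barrier in electronic energy above the complex of the two partners at B3LYP-D3(BJ)/def2-SVP in the gas phase that comes to 21.0 kcal/mol. Beside it stands a barrier in electronic energy above the complex of the two partners at ωB97M-V/def2-TZVP//B3LYP-D3(BJ)/def2-SVP in the gas phase that comes to 21.1 kcal/mol. On the height, the blind forecast of 27.0 kcal/mol for the barrier in electronic energy above the complex of the two partners at B3LYP-D3(BJ)/def2-SVP in the gas phase lies 6.0 kcal/mol over the calculated value.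

Where on the path does that top stand? The transition state lies at 44% of the stretch of the path in which the bonds change. As for position, the blind forecast that the transition state would be central holds: judged by how far the bond changes have come, the transition state is central.

Do the two new bonds change together or one after the other? A sceptic wants one mark for each bond, on one common scale. C3-C5 is half changed at 34% of the stretch of the path in which the bonds change, and C6-O8 is half changed at 71% of that stretch. At the transition state, C3-C5 is further along than C6-O8. The sequence: the blind forecast that C3-C5 would change before C6-O8 along the path holds: along the path C6-O8 lags behind C3-C5.

And the shape of the path as a whole?

The forecast that the path would run in two stages does not hold: the path runs in one stage.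

One question remains on the ring itself: how do the two new bonds stand near the close of the stretch? 97% into the stretch of the path in which the bonds change, the electronic energy at B3LYP-D3(BJ)/def2-SVP in the gas phase stands at 9.6 kcal/mol below the complex of the two partners; C3-C5 is 1.51 Å long (bond order 0.96), C6-O8 is 1.45 Å long (0.90). The point at 97% of that stretch is not the path's end: its energy stands 16.9 kcal/mol above the minimum at the product end of the path. The step has a -26.5 kcal/mol reaction energy in electronic energy between the minima at the two ends of the path at B3LYP-D3(BJ)/def2-SVP in the gas phase.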